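Start at the reactant end, with every bond as drawn, and take nothing on trust. The reactant is `C[NH:9][C@:8]1(C)C[CH-:2][NH+:3]=[N:6]1`, a five-membered ring. In it C8 carries a methyl group and the methylamino nitrogen N9, and C8 is also bonded to the ring nitrogen N6. N6 is joined to N3, which bears a formal positive charge, and N3 is joined to C2, which bears a formal negative charge. One methylene group links C2 back to C8. The product is `C[NH:9][CH:2]1C[C:8](C)=[N:6][NH:3]1`, the same ring, with the methylamino group now on C2.

What has to happen is read off the two drawings. The bond N9-C8 breaks. The bond C2-N9 forms. The formal charges on C2 and N3 are gone in the product, N3-N6 drops from a double to a single bond, and C8 is drawn with a double bond to N6. The whole change is `C[NH:9][C@:8]1(C)C[CH-:2][NH+:3]=[N:6]1>>C[NH:9][CH:2]1C[C:8](C)=[N:6][NH:3]1`.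

Three things are open. Where on the path does the transition state lie? How high is it? Does the amino group let go of one carbon and take hold of the other at once, or one after the other?

To speak of how far a bond has come, a yardstick is needed: by bond order is meant the Wiberg bond order in the IAO basis, by charge the IAO charge. Energies need a convention too: unless something else is named, an energy here is an electronic energy at B3LYP-D3(BJ)/def2-SVP in the gas phase, and a barrier is counted from the minimum at the reactant end of the path.

Look now at where N9 stands between its two carbons near the start of the stretch: at 3% of the stretch of the path in which the bonds change the electronic energy at B3LYP-D3(BJ)/def2-SVP in the gas phase is 14.1 kcal/mol above the minimum at the reactant end of the path, with C2-N9 at 2.69 Å (bond order 0.06), N9-C8 at 1.60 Å (0.89).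

The next thing to know is the position of the top of the profile. According to the calculation, the transition state lies at 39% of the stretch of the path in which the bonds change. What do the two bonds of N9 look like there? In the optimised saddle point structure, at 39% of the stretch of the path in which the bonds change the electronic energy at B3LYP-D3(BJ)/def2-SVP in the gas phase is 37.2 kcal/mol above the minimum at the reactant end of the path, with C2-N9 at 2.51 Å (bond order 0.33), N9-C8 at 2.19 Å (0.33).

How high is that in plain terms, and does the figure depend on the method? The path itself has a 37.2 kcal/mol barrier in electronic energy above the minimum at the reactant end of the path at B3LYP-D3(BJ)/def2-SVP in the gas phase. A single-point energy on the same geometries yields a 39.6 kcal/mol barrier in electronic energy above the minimum at the reactant end of the path at ωB97M-V/def2-TZVP//B3LYP-D3(BJ)/def2-SVP in the gas phase.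

Now the question of sequence, which no drawing settles. For each bond one can ask where on the path it reaches its midpoint. For the bond to the old carbon, N9-C8 is half changed at 29% of the stretch of the path in which the bonds change. For the bond to the new carbon, C2-N9 is half changed at 57% of that stretch. As for the sequence as a whole, along the path C2-N9 lags behind N9-C8.

What remains is the product end, where the amino nitrogen is to be found on its new carbon: at 99% of the stretch of the path in which the bonds change the electronic energy at B3LYP-D3(BJ)/def2-SVP in the gas phase is 5.3 kcal/mol below the minimum at the reactant end of the path, with C2-N9 at 1.57 Å (bond order 0.92), N9-C8 at 2.56 Å (0.01).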